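How much does it cost this aryl radical to bond to its own allyl group? We put the step on the board: `c12ccccc2n2c(nc(-c3ccccc3)[c:8]c2OC[CH:3]=[CH2:7])n1>>[C@H:3]1([c:8]2c(OC1)n1c3ccccc3nc1nc2-c1ccccc1)[CH2:7]`. The change drawn is an attack of an aryl radical on an allyl group that makes a five-membered ring.

Let us read the drawing atom by atom. C8 is the ring carbon that carries the unpaired electron in the reactant. One of its ring neighbours bears the phenyl group, and the other bears the oxygen of the side chain. From that oxygen we count a methylene group and then C3, which is doubly bonded to the terminal carbon C7. The one bond that forms is C3-C8, and C7-C3 turns into a single bond. In the product the unpaired electron sits on C7, and the new ring contains the oxygen and the methylene group.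

That leaves us two questions of geometry. How close have C3 and C8 come at the saddle point? And how far has the double bond stretched there? For the new bond we find a C3-C8 distance of 2.28 Å in the transition structure, and a C3-C8 distance of 1.53 Å at the end of the path. For the double bond of the reactant, the three structures give C7-C3 of length 1.32 Å in the path's first minimum, a C7-C3 distance of 1.35 Å in the transition structure and a C7-C3 distance of 1.48 Å in the path's last minimum.

Now we come back to the cost. For the energy we note that gas-phase electronic energy is meant, counted from the minimum on the reactant side. The geometries and energies were produced by OrbMol v2, a neural network potential. This closure faces a barrier of 3.0 kcal/mol. And where does the step come out in energy? The overall balance of the step is a reaction energy of -29.2 kcal/mol from start to end of the path. The barrier belongs to a single initial conformer. The potential was trained to match ωB97M-V in def2-TZVPD.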